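`C=[N:6]/C(N)=[CH:3]\[CH:4]=C`

Two bonds carry this step: C4-N6 forms and C3-C4 breaks. In the starting material `C=[N:6]/C(N)=[CH:3]\[CH:4]=C` the carbon C3 holds the vinyl group through C4, and C3 is double-bonded to the carbon that bears the amino group and the imine nitrogen N6. In the product `[H]/[C-:3]=C(\N)[N+:6](=C)[CH:4]=C` the vinyl group sits on N6. As drawn, N6 then carries a formal positive charge and C3, left with one hydrogen and its double bond, carries a formal negative charge. So the vinyl carbon C4 moves from C3 to N6, across the one carbon that lies between them, and a neutral molecule turns into one drawn with separated charges.

For a chemist who wants to use such a result, two things are open. How high is the climb to the saddle point of this shift? And how does that number read when the energy of the same optimised structures is taken at the other levels?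

A word on the conventions comes before any number: the level is B3LYP-D3(BJ)/def2-SVP in the gas phase and the energies are given in electronic energy, unless something else is named; a barrier is counted from the minimum at the reactant end of the path. The saddle point and the minima on both sides of it were optimised once, and these structures are kept for every energy that comes below.

For the vinyl shift itself the calculation finds an 85.3 kcal/mol barrier in electronic energy above the minimum at the reactant end of the path at B3LYP-D3(BJ)/def2-SVP in the gas phase. Leaving the dispersion term out yields an 85.5 kcal/mol barrier in electronic energy above the minimum at the reactant end of the path at B3LYP/def2-SVP//B3LYP-D3(BJ)/def2-SVP in the gas phase. The remaining level comes out with an 84.5 kcal/mol barrier in electronic energy above the minimum at the reactant end of the path at M06-2X/def2-TZVP//B3LYP-D3(BJ)/def2-SVP in the gas phase.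

What lies at the end of the path, where the charges are drawn apart? The product minimum is reached with a 71.4 kcal/mol reaction energy in electronic energy between the minima at the two ends of the path at B3LYP-D3(BJ)/def2-SVP in the gas phase. Beside this stand a 71.9 kcal/mol reaction energy in electronic energy between the minima at the two ends of the path at B3LYP/def2-SVP//B3LYP-D3(BJ)/def2-SVP in the gas phase and a 70.8 kcal/mol reaction energy in electronic energy between the minima at the two ends of the path at M06-2X/def2-TZVP//B3LYP-D3(BJ)/def2-SVP in the gas phase.

Now the shifts in the barrier, in the same order of levels. On the dispersion term, at B3LYP-D3(BJ)/def2-SVP, in electronic energy, the D3(BJ) dispersion term moves the barrier, counted from the minimum at the reactant end of the path, by 0.2 kcal/mol, which counts as about the same. As for the last level, set against B3LYP-D3(BJ)/def2-SVP, M06-2X/def2-TZVP//B3LYP-D3(BJ)/def2-SVP moves the barrier, counted from the minimum at the reactant end of the path, by 0.7 kcal/mol, which counts as about the same, both in electronic energy in the gas phase.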